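Notes to self, reading the drawing: the groups at the reacting atoms in `C[S@:5](=O)[O:7][CH2:3][C:6](c1ccncc1)=[CH2:9]>>C[S@@:5](=O)([CH2:9][C:6](c1ccncc1)=[CH2:3])=[O:7]`. On the left, S5 carries a methyl group, an oxo oxygen and O7, and O7 links it to the methylene carbon C3. Next to C3 stands C6, which bears the terminal methylene C9 and a pyridine ring, attached through the ring carbon opposite the nitrogen. As drawn, from left to right, this step is a [2,3] rearrangement of an allyl sulfinate to an allyl sulfone.

The left molecule, `[CH2:9]=[C:6]([CH2:3][O:7][S@:5](C)=O)c1ccncc1`, is a sulfinate ester: a methyl-bearing sulfur tied through O7 to an allyl chain with the pyridine ring on C6, and S5 is drawn there as a stereocentre. The right molecule, `[CH2:3]=[C:6]([CH2:9][S:5](C)(=O)=[O:7])c1ccncc1`, is a sulfone: S5 carries the methyl group, two oxygens and C9. New on the product side is C9-S5, a sulfur-carbon bond. Gone is C3-O7, and O7 is left bonded to S5 alone, where O7-S5 rises to a double bond. In the chain, C9-C6 drops to a single bond and C6-C3 rises to a double bond. C3 is the terminal methylene on the right, and C9 is the methylene on sulfur.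

The energies are electronic, in the gas phase; each reaction energy is taken between the reactant and the product, each at its lowest located minimum; the geometries come from B3LYP-D3(BJ)/def2-SVP and stay the same at both levels. For this step the calculation gives a reaction energy of -8.5 kcal/mol at M06-2X/def2-TZVP and of -10.5 kcal/mol at ωB97M-V/def2-TZVP; the shift is -2.0 kcal/mol. In this class, with 97 steps counted, the shift has a median of -2.1 kcal/mol, eight of ten from -2.4 kcal/mol to -1.8 kcal/mol; this step is among those counted and lies inside that span. On a further step of the class, the class's rule gives that step's reaction energy at ωB97M-V/def2-TZVP as the one at M06-2X/def2-TZVP less 2.1 kcal/mol, give or take 0.3 kcal/mol, that span's farthest reach from its median; the margin tells how well the one level can stand in for the other in this class, not how accurate either is. This step by the rule: -8.5 kcal/mol less 2.1 kcal/mol comes to -10.6 kcal/mol; the value computed at ωB97M-V/def2-TZVP is -10.5 kcal/mol; the difference, 0.1 kcal/mol, is inside the margin.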